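Let us begin with what is drawn on the board. The reactant is `Fc1c(F)c(F)c([C@@H:7]2[CH:9]=[CH:1][CH:8]=[CH:6]C2)c(F)c1F`, a six-membered carbocycle with two conjugated double bonds and two saturated ring carbons. One of those saturated carbons is C7, and it bears two things that matter to us: the hydrogen H7 and a pentafluorophenyl group. Its ring neighbour on one side is C9, where the diene begins; the diene then runs through C1 and C8 to C6, and C6 is joined to the unlabelled methylene carbon that leads back to C7. In the product, `Fc1c(F)c(F)c([C:7]2=[CH:9][CH:1]=[CH:8][CH2:6]C2)c(F)c1F`, the former H7 stands on C6. So H7-C7 breaks and H7-C6 forms. Around them the double bonds move along by one position: C7-C9 rises to a double bond, C9-C1 drops to a single bond, C1-C8 rises to a double bond, and C8-C6 drops to a single bond. The pentafluorophenyl group stays on C7, which ends up as an alkene carbon.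

What would one expect from these drawings alone? The forecaster reasoned that the ring already keeps the two termini close, so that the cost should be that of stretching one bond to hydrogen while a new one is made. It reasoned that the aryl group on C7 would weaken the adjacent bond to hydrogen somewhat, so the barrier should come out somewhat below that of the unsubstituted ring. The forecaster pictured the hydrogen being handed directly from C7 to C6 through a cyclic array, so the breaking and the making should go together. The forecaster thought that conjugation of the aryl group with the new double bond would stabilise the product only mildly, so the transition state should stay midway. It expected no intermediate and no hidden second event, so the path should run as a single stage.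

Now we walk the path, and we need our conventions on the board: the level is B3LYP-D3(BJ)/def2-SVP in the gas phase and the energies are given in electronic energy, unless something else is named; a barrier is counted from the minimum at the reactant end of the path. For the bonds, the bond orders are of Wiberg's kind, in the IAO basis.

We look at H7 near the start of the stretch and ask where it stands between its two carbons: at 3% of the stretch of the path in which the bonds change the electronic energy at B3LYP-D3(BJ)/def2-SVP in the gas phase is 17.3 kcal/mol above the minimum at the reactant end of the path, with H7-C6 at 2.08 Å (bond order 0.04), H7-C7 at 1.12 Å (0.85).

Next we ask how high the top is. At the summit the calculation finds a barrier in electronic energy above the minimum at the reactant end of the path at B3LYP-D3(BJ)/def2-SVP in the gas phase that comes to 39.9 kcal/mol. A single-point energy on the same geometry yields a barrier in electronic energy above the minimum at the reactant end of the path at ωB97M-V/def2-TZVP//B3LYP-D3(BJ)/def2-SVP in the gas phase that comes to 42.2 kcal/mol. On the height, the blind forecast of 34.0 kcal/mol for the barrier in electronic energy above the minimum at the reactant end of the path at B3LYP-D3(BJ)/def2-SVP in the gas phase was 5.9 kcal/mol too low.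

Where along the stretch does that summit sit? The transition state comes at 51% of the stretch of the path in which the bonds change. The blind forecast that the transition state would be central holds: judged by how far the bond changes have come, the transition state is central.

Beyond the top we look at H7 again, now on the product side: at 79% of the stretch of the path in which the bonds change the electronic energy at B3LYP-D3(BJ)/def2-SVP in the gas phase is 25.0 kcal/mol above the minimum at the reactant end of the path, with H7-C6 at 1.21 Å (bond order 0.78), H7-C7 at 1.82 Å (0.11).

What about the sequence of the two bonds to H7? H7-C7 reaches half of its change at 50% of the stretch of the path in which the bonds change, and H7-C6 reaches half of its change at 54% of that stretch. The blind forecast that the two bonds would change together along the path is left without a verdict here.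

That leaves the shape of the whole path, and here the forecast that the path would run in one stage holds: along the path the bonds change in one stage.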